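Start with what the drawing shows, and claim no more than that. The chloro member is `C/[N+:9]([CH2-:7])=[CH:8]/c1ccc(F)cc1.Cl[C:5]#[CH:6]>>C[N:9]1[CH2:7][CH:6]=[C:5](Cl)[C@H:8]1c1ccc(F)cc1`. On the left, C8 carries the fluorinated aryl ring and one hydrogen, C7 is a methylene end, and N9, between them, carries a methyl group. The alkyne `Cl[C:5]#[CH:6]` has chlorine on C5 and hydrogen on C6. In the methylthio member the alkyne is `CS[C:5]#[CH:6]`, with the methylthio group on C5 in place of chlorine. Two bonds form, C8-C5 and C7-C6. The varied group therefore stands on an atom that gains a bond.

What could be expected from these structures alone? The forecaster reasoned that the barrier would be governed by how low the empty pi orbital of the alkyne lay and by how far the group on C5 interfered with the incoming partner. It reasoned that chlorine would pull that orbital down and would leave the aryl group on C8 undisturbed. The forecaster expected the lone pairs of the methylthio group to donate into the alkyne and to pull the orbital down less. It judged that the methyl on sulfur would add a further cost beside C8. The forecaster concluded that the chloro member should have the lower barrier and that the gap should be clear.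

What follows is electronic energy at ωB97M-V/def2-TZVP on geometries from B3LYP-D3(BJ)/def2-SVP in the gas phase, with each barrier counted from the separated molecules, wherever nothing else is named. The blind forecast that the chloro member would have the lower barrier does not hold: the barrier in electronic energy above the separated molecules at ωB97M-V/def2-TZVP//B3LYP-D3(BJ)/def2-SVP in the gas phase for the chloro member, 1.0 kcal/mol, is higher than that for the methylthio member, -1.5 kcal/mol. On the size of the gap, the blind forecast of 2.0 kcal/mol for the gap by which the chloro member would lie below the other, both barriers taken in electronic energy above the separated molecules at ωB97M-V/def2-TZVP//B3LYP-D3(BJ)/def2-SVP in the gas phase, came out 4.5 kcal/mol too large. Going from the chloro member to the methylthio member, the barrier in electronic energy above the separated molecules at ωB97M-V/def2-TZVP//B3LYP-D3(BJ)/def2-SVP in the gas phase of the methylthio member lies 2.5 kcal/mol below that of the chloro member.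

A gap in energy says nothing yet about structure. What has to be known is what each transition state looks like, bond by bond. The varied group stands on C5. The bond to ask about next is C8-C5, which joins that carbon to the aryl-bearing C8. How long is it in each member? C8-C5 at the transition state of the chloro member, 2.55 Å, is shorter than that bond at the transition state of the methylthio member, 2.68 Å. And the other forming bond, C7-C6, at the hydrogen-bearing end of the alkyne? C7-C6 at the transition state of the chloro member, 2.51 Å, is longer than that bond at the transition state of the methylthio member, 2.37 Å. Within each member the two distances can be set against each other: C8-C5 at the transition state of the chloro member, 2.55 Å, is longer than C7-C6, 2.51 Å, and C7-C6 at the transition state of the methylthio member, 2.37 Å, is shorter than C8-C5, 2.68 Å.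

Lengths alone leave open how much bond has developed. A second measure is needed. Bond orders are Wiberg bond orders in the IAO basis, at B3LYP-D3(BJ)/def2-SVP. The mean share of their change in bond order that the two forming bonds have made at the transition state of the chloro member, 17%, and that at the transition state of the methylthio member, 17%, are about the same. Does one bond of the chloro member stand out? At the transition state of the chloro member, C7-C6 and C8-C5 are about equally far along. And where on the path do the two saddle points lie? The transition state is early in both members. How evenly do the bonds change in each member? The synchronicity at the transition state of the chloro member, 0.93, is larger than that at the transition state of the methylthio member, 0.75. Where does the step end? The reaction energy in electronic energy between the separate, relaxed molecules of the two sides at ωB97M-V/def2-TZVP//B3LYP-D3(BJ)/def2-SVP in the gas phase for the chloro member, -94.0 kcal/mol, is lower than that for the methylthio member, -88.8 kcal/mol.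

Does the C7-C6 distance go along with the barrier in this pair?

In this pair the lower barrier in electronic energy above the separated molecules at ωB97M-V/def2-TZVP//B3LYP-D3(BJ)/def2-SVP in the gas phase goes with the shorter C7-C6 distance at the transition state.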